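`CO/N=C/c1ccc(c([c:4]1[O-:9])-c1ccccc1)-c1ccccc1.C=C[CH2:7][Br:5]`

The bonds to account for are O9-C7 and C7-Br5, in the reaction `CO/N=C/c1ccc(c([c:4]1[O-:9])-c1ccccc1)-c1ccccc1.C=C[CH2:7][Br:5]>>c1(ccccc1)-c1c([c:4](c(cc1)/C=N/OC)[O:9][CH2:7]C=C)-c1ccccc1.[Br-:5]`. O9-C7 forms, C7-Br5 breaks, and the bromine leaves as bromide. What happens here is an SN2 attack on an alkyl halide by an aryloxide.

What sits on the reacting atoms? O9 carries the formal negative charge of the substrate and is bonded to the ring carbon C4. One ring neighbour of C4 bears a phenyl group, and a second phenyl group stands on the next ring carbon. The other neighbour of C4 bears a carbon double-bonded to a nitrogen, and that nitrogen carries a methoxy group. All of these groups appear unchanged on both sides of the drawing.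

What surrounds the carbon under attack? C7 is a methylene carbon, with two hydrogens, a vinyl group and Br5 on the left. On the right, O9 stands in the place of Br5. The vinyl double bond appears on both sides. How long is the bond that has to go? The allyl bromide has C7-Br5 of length 1.98 Å at the start of the path, and the new bond in the product comes out with O9-C7 at 1.45 Å in the path's last minimum.

What do the two bonds look like at the transition state? The saddle point has O9-C7 at 2.04 Å and C7-Br5 at 2.51 Å at the saddle point.

How do the three atoms O9, C7 and Br5 line up there? The optimised structure shows O9-C7-Br5 at 165° at the saddle point.

How much bonding does each of the two bonds carry? For this question, GFN2-xTB gave both the charges and the Wiberg bond orders. The saddle point shows O9-C7 with a bond order of 0.29 at the transition state and C7-Br5 with a bond order of 0.44. And the bond that ties O9 to the ring? The same structure has C4-O9 with a bond order of 1.34.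

The drawing moves the negative charge from the substrate to the departing bromide. What does the transition state show of that transfer? In the calculation, the substrate has given up charge at the saddle point, and the allyl bromide has taken up charge at the transition state.

How high is the barrier? Behind both geometries and energies stands OrbMol v2, which is a neural network potential. For the climb, energies are gas-phase free energy (298 K, 1 atm, low modes treated after Grimme), measured from the partners' complex, unless noted. The step comes out with a barrier of 14.9 kcal/mol. The path was traced from one initial conformer. The potential approximates ωB97M-V/def2-TZVPD.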